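What has to happen to the atoms in `COc1ccc([C:7]#[N+:2][CH2-:3])cc1.C[C:4]#[CH:9]>>COc1ccc([C:7]2=[N:2][CH2:3][C:4](C)=[CH:9]2)cc1`, and how high is the barrier on the way?

Two bonds have to be made, C7-C9 and C3-C4, and C9-C4 drops to a double bond. As drawn, from left to right, this step is a 1,3-dipolar cycloaddition of a nitrile ylide to an alkyne.

Start with the ylide, `[CH2-:3][N+:2]#[C:7]c1ccc(OC)cc1`. Its three reacting atoms form a chain that runs C7, N2, C3. C7 carries the aromatic ring, and that ring has a methoxy group para to C7. C7 is triple-bonded to N2, and N2 bears the formal positive charge. C3 is a methylene end with two hydrogens, and it bears the formal negative charge. The partner, `[CH:9]#[C:4]C`, is propyne, a terminal alkyne. Its triple bond joins C4 and C9. C4 carries the methyl group, and C9 is the terminal carbon with its one hydrogen.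

Each outer atom of the ylide chain takes one carbon of the alkyne. As drawn, C7 goes to the hydrogen-bearing C9, and C3 goes to the methyl-bearing C4. Every atom of both molecules stays in the product, and no bond breaks outright. N2 and C3 are joined by a single link on both sides of the arrow.

The product, `COc1ccc([C:7]2=[N:2][CH2:3][C:4](C)=[CH:9]2)cc1`, is a neutral molecule with a new five-membered ring of C7, N2, C3, C4 and C9. The ring holds two double bonds, one between C7 and N2 and one between C4 and C9, and C3 is now a ring methylene.

Both barriers are electronic energies in the gas phase, counted from the separated molecules, on geometries from B3LYP-D3(BJ)/def2-SVP. This step's barrier is 7.8 kcal/mol at B3LYP-D3(BJ)/def2-SVP and 9.3 kcal/mol at B3LYP-D3(BJ)/def2-TZVP: it moves by +1.5 kcal/mol. Over 50 steps of the class, computed alike, that change has a median of +1.6 kcal/mol; its middle eight tenths run from +1.3 kcal/mol to +2.2 kcal/mol: this step lies inside that span. What to allow for on a next step of this class computed alike: 0.6 kcal/mol around the barrier at B3LYP-D3(BJ)/def2-SVP with the class's median added, as in eight of ten or more of these steps. For this step the sum is 9.4 kcal/mol and the barrier at B3LYP-D3(BJ)/def2-TZVP 9.3 kcal/mol: 0.1 kcal/mol apart, within the allowance; with nothing added the two barriers lie 1.5 kcal/mol apart; this step is itself among the 50 steps counted.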